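`CC(C)[C:5](C)=[C:6]=O.FC(F)C[CH:1]=[O:3]>>CC(C)[C@@:5]1(C)[C:6](=O)[O:3][C@H:1]1CC(F)F`

`CO[C:5](C)=[C:6]=O.FC(F)C[CH:1]=[O:3]>>CO[C@@:5]1(C)[C:6](=O)[O:3][C@H:1]1CC(F)F`

As drawn, from left to right, either reaction is a [2+2] cycloaddition of a ketene with a carbonyl compound to a beta-lactone.

Both the isopropyl member and the methoxy member start from the same aldehyde, whose carbonyl carbon C1 is double-bonded to O3 and bears a hydrogen and a methylene group; that methylene carries a difluoromethyl group. The partner in each reaction is a ketene: C5 is double-bonded to C6, C6 is double-bonded to an oxygen atom, and C5 bears a methyl group. Two bonds form in both reactions: C5-C1 and C6-O3. No bond breaks outright as drawn; C5-C6 drops to a single bond, and C1-O3 drops to a single bond. The oxygen on C6 remains as a carbonyl oxygen. The one group that is changed stands on C5, an atom that gains a bond: the isopropyl member has an isopropyl group there, joined through its methine carbon, and the methoxy member has a methoxy group, joined through its oxygen. The product of each member is a beta-lactone. Its ring has four members, three carbon atoms and one oxygen atom. Around that ring run C5, C6, O3 and C1, with C6 as the carbonyl carbon. In the product, C5 bears the methyl group and the changed group, and C1 bears a hydrogen and a difluoroethyl side chain.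

Which barrier is the lower is said only for gaps over 1.0 kcal/mol; the numbers compared are electronic energies at B3LYP-D3(BJ)/def2-SVP; each structure is the one optimised in the gas phase, with the solvent model added by a single-point calculation; the zero of both barriers is the separated molecules.

For the isopropyl member the barrier in the gas phase is 21.8 kcal/mol, for the methoxy member it is 12.9 kcal/mol: the two lie 8.9 kcal/mol apart, and the methoxy member has the lower barrier.

The barriers in a conductor-like polarizable continuum model of acetonitrile are 22.9 kcal/mol for the isopropyl member and 13.4 kcal/mol for the methoxy member; between the two lies a gap of 9.5 kcal/mol, the methoxy member being the lower.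

Between the gas phase and the conductor-like model of acetonitrile the two barriers move by +1.1 kcal/mol (the isopropyl member) and +0.5 kcal/mol (the methoxy member): the gap (the methoxy member's barrier less the isopropyl member's) goes from -8.9 kcal/mol to -9.5 kcal/mol and so moves by 0.6 kcal/mol.

For the 455 pairs counted in this class, which 355 reactions make up, a gap moves by 0.7 kcal/mol in the median where a barrier moves by 0.9 kcal/mol (sizes alone), and by 1.5 kcal/mol or less in eight pairs of ten; counted over the 332 pairs whose gap is called in the gas phase: the same order in the conductor-like model of acetonitrile in 306, the other order in 5, too close to call in 21; this pair is one of those counted.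

Where a further pair of the class comes in, the gap in the gas phase carries over to the conductor-like model of acetonitrile as it is, within 1.5 kcal/mol in eight cases of ten; against a gap's 0.7 kcal/mol, a barrier's own median move is 0.9 kcal/mol: more, but not twice as much; the 1.5 kcal/mol comes from the spread of the gaps' moves and says nothing of the error of the continuum model.

This pair's gap moves by 0.6 kcal/mol, within the allowance of 1.5 kcal/mol; the pair's order holds: the methoxy member has the lower barrier in the gas phase and in the conductor-like model of acetonitrile.

How often such an estimate holds was counted on some computed cases of the class; for further cases it may hold less often.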